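In `CC(C)(C)O[C@H:9]1[CH:1]=[CH:5][C:7]1=O>>CC(C)(C)O/[CH:9]=[CH:1]\[CH:5]=[C:7]=O` one bond has to break, C7-C9, and no new bond forms. The drawing shows further changes along the chain of carbons: C1-C9 rises to a double bond, C5-C1 drops to a single bond, and C7-C5 rises to a double bond. As drawn, from left to right, this step is an electrocyclic ring opening of a cyclobutenone to a vinylketene.

The reactant holds a four-membered ring made of carbon atoms alone. C9 carries the tert-butoxy group through its oxygen, and it carries one hydrogen as well. C7 carries the carbonyl oxygen. C1 and C5 each carry one hydrogen and share the double bond of the ring. In the product the ring is gone, and the same four carbons form an open chain that runs from C9 through C1 and C5 to C7. The tert-butoxy group stands at one end of that chain, and the oxygen of C7 stands at the other. C7 now lies between two double bonds, one to C5 and one to its oxygen. C9 is a stereocentre in the reactant and carries no such centre in the product.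

The energies and bond orders along the path need a footing. The level here is B3LYP-D3(BJ)/def2-SVP in the gas phase and the kind of energy electronic energy, save where another is named; a barrier is measured from the minimum at the reactant end of the path. Bond orders are Wiberg bond orders in the IAO basis.

The bond to look at along the path is C7-C9, the one that breaks. How long is it, and what bond order does it keep, around the middle of the stretch? 51% of the way along the stretch of the path in which the bonds change the electronic energy at B3LYP-D3(BJ)/def2-SVP in the gas phase lies 32.0 kcal/mol above the minimum at the reactant end of the path; C7-C9 measures 2.06 Å (bond order 0.48). At what point on the stretch has C7-C9 made half of its change? C7-C9 has made half of its change by 52% of the stretch of the path in which the bonds change.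

Where does the transition state lie? The transition state comes at 57% of that stretch. How high is the barrier to reach it? The calculation finds a barrier above the minimum at the reactant end of the path, in electronic energy at B3LYP-D3(BJ)/def2-SVP in the gas phase that comes to 32.6 kcal/mol. Beside it the calculation places a barrier above the minimum at the reactant end of the path, in electronic energy at ωB97M-V/def2-TZVP//B3LYP-D3(BJ)/def2-SVP in the gas phase that comes to 36.1 kcal/mol.

How far has the bond change come at the transition state? Judged by how far the bond change has come at the transition state, 57% (under 40% early, over 60% late), the transition state is central; the per cent of the stretch says where it lies on the way, which is another measure. The path has a single stage.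

The bond to look at here is C7-C9. What does it measure on the product side of the transition state? 73% of the way along the stretch of the path in which the bonds change the electronic energy at B3LYP-D3(BJ)/def2-SVP in the gas phase lies 29.4 kcal/mol above the minimum at the reactant end of the path; C7-C9 measures 2.23 Å (bond order 0.25). At 73% of that stretch the path is not yet at its end: the energy there lies 43.1 kcal/mol above the minimum at the product end of the path. The calculation gives a reaction energy of -13.7 kcal/mol between the minima at the two ends of the path, in electronic energy at B3LYP-D3(BJ)/def2-SVP in the gas phase.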